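The 3-furyl member is `CC(=O)[N-:8][N+:9](C)=[CH2:3].c1cc([C:6]#[CH:4])co1>>CC(=O)[N:8]1[N:9](C)[CH2:3][C:6](c2ccoc2)=[CH:4]1`, and the cyanomethyl member is `CC(=O)[N-:8][N+:9](C)=[CH2:3].N#CC[C:6]#[CH:4]>>CC(=O)[N:8]1[N:9](C)[CH2:3][C:6](CC#N)=[CH:4]1`. The two reactions shown share their class: either one, taken from left to right as drawn, is a 1,3-dipolar cycloaddition of an azomethine imine to an alkyne.

In both members the left-hand side holds the same azomethine imine, `CC(=O)[N-:8][N+:9](C)=[CH2:3]`: N8 carries the acetyl group and a negative formal charge, and N9 carries a methyl group, a positive formal charge and a double bond to the methylene carbon C3. Beside it stands a terminal alkyne, with the triple bond C6-C4 and a hydrogen on C4: `c1cc([C:6]#[CH:4])co1` in the 3-furyl member and `N#CC[C:6]#[CH:4]` in the cyanomethyl member. The right-hand side of each member is one neutral molecule containing a five-membered ring. That ring runs N8, N9, C3, C6, C4. The new bonds are C3-C6 and N8-C4. C3-N9 drops to a single bond, C6-C4 drops to a double bond, and the two formal charges are gone. The one changed group sits on C6, an atom whose bonds change, on both sides of each reaction. In the 3-furyl member it is the furan ring, bound to C6 through a ring carbon one atom removed from the ring oxygen. In the cyanomethyl member it is a methylene carbon bound to C6, and the cyano group on that carbon stands one atom removed from C6.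

The reaction energies compared come from the single level B3LYP-D3(BJ)/def2-SVP, for the gas phase; right-hand side less left-hand side, taken between the separate, relaxed molecules of the two sides: that is either member's reaction energy; lower means further towards the negative; at 1.0 kcal/mol or less apart, two reaction energies are too close to call; neither kind of energy has structures of its own: structures and harmonic frequencies are those of B3LYP-D3(BJ)/def2-SVP; a molecule's zero-point-corrected energy takes in, beside the electronic energy, the energy that its harmonic vibrations keep at absolute zero. In electronic energy the 3-furyl member shows a reaction energy of -66.1 kcal/mol, the cyanomethyl member one of -67.9 kcal/mol: the cyanomethyl member is lower in reaction energy by 1.8 kcal/mol. The reaction energies in the zero-point-corrected energy are -61.7 kcal/mol (the 3-furyl member) and -63.4 kcal/mol (the cyanomethyl member): a difference of 1.7 kcal/mol, and the cyanomethyl member lies lower. The cyanomethyl member's reaction energy less the 3-furyl member's equals the energy of an exchange on paper, in which the cyanomethyl member's reaction runs forwards and the 3-furyl member's backwards. On going from electronic energy to the zero-point-corrected energy the reaction energy of the 3-furyl member shifts by +4.4 kcal/mol, the one of the cyanomethyl member by +4.5 kcal/mol: the difference goes from -1.8 kcal/mol to -1.7 kcal/mol, a change of 0.1 kcal/mol. In this class, where 263 pairs of 257 reactions are counted, 0.1 kcal/mol is the median size of a difference's change, 4.4 kcal/mol that of a reaction energy's shift; in eight pairs out of ten the change is 0.3 kcal/mol or less; a lower member is named in electronic energy in 197 pairs; in the zero-point-corrected energy that member stays lower in 194, gives way in none, and the call is too close in 3; this pair is one of the pairs counted for the class. Given a further pair from this class, estimate the difference in the zero-point-corrected energy by the one in electronic energy; eight times out of ten the two lie within 0.3 kcal/mol; the lower member stays the lower in 194 of 197 pairs that can be ranked; one reaction energy alone shifts by 4.4 kcal/mol in the median, at least double the 0.1 kcal/mol of a difference; the counts compare one setting with the other and give no verdict on the harmonic treatment. Carried over unchanged, this pair's difference would be off by 0.1 kcal/mol, within the 0.3 kcal/mol allowed; and the cyanomethyl member keeps the lower reaction energy from electronic energy to the zero-point-corrected energy.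

How often such an estimate holds was counted on some computed cases of the class; for further cases it may hold less often.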